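The alkene `C/[CH:1]=[CH:10]/Br` carries a methyl group on C1 and a bromine atom on C10, and each of these two carbons also holds one hydrogen. The peracid `[O:8]=[C:4]([O:6][OH:2])c1ccc([N+](=O)[O-])cc1` has a carbonyl carbon, C4, bonded to O8 by a double bond and to O6 by a single bond; O6 is joined to O2, which holds H2, and C4 stands on a benzene ring with a nitro group at the opposite ring position. The reaction as drawn is `C/[CH:1]=[CH:10]/Br.O=[N+]([O-])c1ccc([C:4](=[O:8])[O:6][OH:2])cc1>>C[C@H:1]1[C@H:10](Br)[O:2]1.O=[N+]([O-])c1ccc([C:4]([OH:8])=[O:6])cc1`. As drawn, from left to right, this step is an epoxidation of an alkene by a peracid (the Prilezhaev reaction). O2 leaves O6 and ends on both alkene carbons: C1-O2 and C10-O2 form, and O2-O6 breaks. H2 moves from O2 to O8, so O2-H2 breaks and H2-O8 forms. C1-C10 drops to a single bond, C4-O8 drops to a single bond, and O6-C4 rises to a double bond.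

How high is the barrier for this set of bond changes, what reaction energy goes with it, and how far do both numbers differ from one level of theory to another? The saddle point and the minima on both sides were optimised at B3LYP-D3(BJ)/def2-SVP, and every other level below is a single point on those geometries. The level here is B3LYP-D3(BJ)/def2-SVP in the gas phase and the kind of energy electronic energy, save where another is named; a barrier is measured from the separated molecules. The step has a barrier of 12.2 kcal/mol in electronic energy above the separated molecules at B3LYP-D3(BJ)/def2-SVP in the gas phase. Across the whole step the calculation finds a -51.1 kcal/mol reaction energy in electronic energy between the separate, relaxed molecules of the two sides at B3LYP-D3(BJ)/def2-SVP in the gas phase.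

The basis set is the first thing to vary. What does B3LYP-D3(BJ)/def2-TZVP give on the same structures? The saddle point now stands at a barrier of 13.6 kcal/mol in electronic energy above the separated molecules at B3LYP-D3(BJ)/def2-TZVP//B3LYP-D3(BJ)/def2-SVP in the gas phase. The whole step comes to a -48.7 kcal/mol reaction energy in electronic energy between the separate, relaxed molecules of the two sides at B3LYP-D3(BJ)/def2-TZVP//B3LYP-D3(BJ)/def2-SVP in the gas phase. With B3LYP-D3(BJ)/def2-SVP as the reference, B3LYP-D3(BJ)/def2-TZVP//B3LYP-D3(BJ)/def2-SVP gives a barrier, counted from the separated molecules, that is 1.4 kcal/mol higher, in electronic energy in the gas phase.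

And B3LYP/6-31G(d)? Its single points yield a barrier of 15.2 kcal/mol in electronic energy above the separated molecules at B3LYP/6-31G(d)//B3LYP-D3(BJ)/def2-SVP in the gas phase. For the whole step they yield a -49.9 kcal/mol reaction energy in electronic energy between the separate, relaxed molecules of the two sides at B3LYP/6-31G(d)//B3LYP-D3(BJ)/def2-SVP in the gas phase. With B3LYP-D3(BJ)/def2-SVP as the reference, B3LYP/6-31G(d)//B3LYP-D3(BJ)/def2-SVP gives a barrier, counted from the separated molecules, that is 3.0 kcal/mol higher, in electronic energy in the gas phase.

Next the functional changes, beginning with PBE0-D3(BJ)/def2-SVP. The saddle point stands at a barrier of 15.8 kcal/mol in electronic energy above the separated molecules at PBE0-D3(BJ)/def2-SVP//B3LYP-D3(BJ)/def2-SVP in the gas phase. The whole step comes to a -56.1 kcal/mol reaction energy in electronic energy between the separate, relaxed molecules of the two sides at PBE0-D3(BJ)/def2-SVP//B3LYP-D3(BJ)/def2-SVP in the gas phase. With B3LYP-D3(BJ)/def2-SVP as the reference, PBE0-D3(BJ)/def2-SVP//B3LYP-D3(BJ)/def2-SVP gives a barrier, counted from the separated molecules, that is 3.6 kcal/mol higher, in electronic energy in the gas phase.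

What of PBE0-D3(BJ)/def2-TZVP? Here the step has a barrier of 17.1 kcal/mol in electronic energy above the separated molecules at PBE0-D3(BJ)/def2-TZVP//B3LYP-D3(BJ)/def2-SVP in the gas phase. Its two sides are joined by a -53.5 kcal/mol reaction energy in electronic energy between the separate, relaxed molecules of the two sides at PBE0-D3(BJ)/def2-TZVP//B3LYP-D3(BJ)/def2-SVP in the gas phase. With B3LYP-D3(BJ)/def2-SVP as the reference, PBE0-D3(BJ)/def2-TZVP//B3LYP-D3(BJ)/def2-SVP gives a barrier, counted from the separated molecules, that is 4.9 kcal/mol higher, in electronic energy in the gas phase.

The remaining level is ωB97X-D/def2-TZVP. On the same structures the step has a barrier of 23.5 kcal/mol in electronic energy above the separated molecules at ωB97X-D/def2-TZVP//B3LYP-D3(BJ)/def2-SVP in the gas phase. The whole step comes to a -53.6 kcal/mol reaction energy in electronic energy between the separate, relaxed molecules of the two sides at ωB97X-D/def2-TZVP//B3LYP-D3(BJ)/def2-SVP in the gas phase. With B3LYP-D3(BJ)/def2-SVP as the reference, ωB97X-D/def2-TZVP//B3LYP-D3(BJ)/def2-SVP gives a barrier, counted from the separated molecules, that is 11.3 kcal/mol higher, in electronic energy in the gas phase.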